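`Fc1ccccc1[C:2]#[N+:5][S-:4].CO[CH:3]=[CH2:6]`

Start with what sits on the reacting atoms. In the first partner, C2 carries a phenyl ring with a fluorine on the ring position next to it, and C2 is triple-bonded to N5. N5 bears a formal plus charge and is joined to S4, which bears a formal minus charge. In the second partner, C3 carries a methoxy group through its oxygen, and C3 is double-bonded to C6, a bare methylene end. Here is the step as drawn: `Fc1ccccc1[C:2]#[N+:5][S-:4].CO[CH:3]=[CH2:6]>>CO[C@@H:3]1[S:4][N:5]=[C:2](c2ccccc2F)[CH2:6]1`. As drawn, from left to right, this step is a 1,3-dipolar cycloaddition of a nitrile sulfide to an alkene.

What changes? C2-C6 is a new bond and S4-C3 is a new bond. C6-C3 drops to a single bond, and C2-N5 goes from the triple bond drawn on the left to the double bond drawn on the right. The product holds a five-membered ring.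

How high should the climb be? The forecaster reasoned that a reactive sulfur-bearing dipole should meet an activated alkene over a low barrier. It argued that two strong developing bonds would repay early the loss of the alkene pi bond and of the dipole's delocalisation. And where should the step end? The forecaster judged the dipole to be thermodynamically unstable. It expected a weak pi bond and that high-lying dipole to give way to two new single bonds, and it expected a strongly downhill step.

Now for the numbers, and one convention first: what follows is electronic energy at ωB97M-V/def2-TZVP on geometries from B3LYP-D3(BJ)/def2-SVP in the gas phase wherever nothing else is named, with each barrier counted from the separated molecules. The calculation arrives at a barrier of 9.5 kcal/mol in electronic energy above the separated molecules at ωB97M-V/def2-TZVP//B3LYP-D3(BJ)/def2-SVP in the gas phase. The blind forecast of 10.0 kcal/mol for the barrier in electronic energy above the separated molecules at ωB97M-V/def2-TZVP//B3LYP-D3(BJ)/def2-SVP in the gas phase was 0.5 kcal/mol too high, which counts as a hit.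

What happens as you move from one kind of energy to the next? The first move brings you to a barrier of 10.0 kcal/mol in electronic energy with zero-point energy above the separated molecules at ωB97M-V/def2-TZVP//B3LYP-D3(BJ)/def2-SVP in the gas phase. The second brings you to a barrier of 9.8 kcal/mol in enthalpy above the separated molecules at ωB97M-V/def2-TZVP//B3LYP-D3(BJ)/def2-SVP in the gas phase. Then comes the big step on this ladder, to a barrier of 22.0 kcal/mol in free energy (harmonic, 1 atm) above the separated molecules at ωB97M-V/def2-TZVP//B3LYP-D3(BJ)/def2-SVP in the gas phase. Going from electronic energy to free energy (harmonic, 1 atm) at B3LYP-D3(BJ)/def2-SVP in the gas phase raises the barrier, counted from the separated molecules, by 12.5 kcal/mol. Treat the soft vibrations differently and you have a barrier of 22.8 kcal/mol in free energy (low modes after Grimme, 1 atm) above the separated molecules at ωB97M-V/def2-TZVP//B3LYP-D3(BJ)/def2-SVP in the gas phase.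

One more choice remains. The standard state of a free energy for dissolved species is a fixed concentration of the molecules, where the gas convention fixes a pressure. That choice gives you a barrier of 20.1 kcal/mol in free energy (harmonic, 1 M) above the separated molecules at ωB97M-V/def2-TZVP//B3LYP-D3(BJ)/def2-SVP in the gas phase. With the soft vibrations treated as before, you reach a barrier of 20.9 kcal/mol in free energy (low modes after Grimme, 1 M) above the separated molecules at ωB97M-V/def2-TZVP//B3LYP-D3(BJ)/def2-SVP in the gas phase.

Where does the step lead? The path has a reaction energy of -31.8 kcal/mol in electronic energy between the minima at the two ends of the path at B3LYP-D3(BJ)/def2-SVP in the gas phase. The same path has a reaction energy of -42.3 kcal/mol in electronic energy between the minima at the two ends of the path at ωB97M-V/def2-TZVP//B3LYP-D3(BJ)/def2-SVP in the gas phase. The two sides have a reaction energy of -51.3 kcal/mol in electronic energy between the separate, relaxed molecules of the two sides at ωB97M-V/def2-TZVP//B3LYP-D3(BJ)/def2-SVP in the gas phase. The blind forecast of -45.0 kcal/mol for the reaction energy in electronic energy between the separate, relaxed molecules of the two sides at ωB97M-V/def2-TZVP//B3LYP-D3(BJ)/def2-SVP in the gas phase was 6.3 kcal/mol too high.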